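I start from the drawing: `[CH:2]#[CH:7].C1CC1[S:5][OH:4]>>C1CC1[S@@:5]([CH:7]=[CH2:2])=[O:4]`. Two bonds have to form, C2-H4 and C7-S5, and one has to break, O4-H4. So H4 leaves O4 and lands on C2, while S5 takes hold of C7. C2-C7 is drawn triple on the left and double on the right, and O4-S5 goes from single to double. Five named atoms carry these changes: C2, C7, S5, O4 and H4. The partner `C#C` has nothing on it but its two hydrogens. The partner `OSC1CC1` carries a three-membered carbon ring. That ring is drawn unchanged on the right. Sulfur ends up holding three groups: the ring, the new vinyl carbon and the oxygen. The step drawn here, read from left to right, is a syn addition of a sulfenic acid to an alkyne over five centres, giving the vinyl sulfoxide.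

Now the open questions. How high is the barrier of this step? And which number do I call the barrier? One saddle point can carry several numbers, each of them correct. I need a convention in place before I quote any energy. What follows is electronic energy at ωB97M-V/def2-TZVP on geometries from B3LYP-D3(BJ)/def2-SVP in the gas phase, with each barrier counted from the separated molecules, wherever nothing else is named. On that footing, the step faces a 14.3 kcal/mol barrier at ωB97M-V/def2-TZVP//B3LYP-D3(BJ)/def2-SVP in the gas phase, in electronic energy, above the separated molecules. I write that down and keep it as my reference.

Now I leave the structures alone and change only the method. Level after level on the same structures (the saddle point and the minima on both sides, from B3LYP-D3(BJ)/def2-SVP), the barrier in electronic energy above the separated molecules in the gas phase reads 8.8 kcal/mol at B3LYP-D3(BJ)/def2-SVP, 10.0 kcal/mol at B3LYP-D3(BJ)/def2-TZVP, 13.9 kcal/mol at M06-2X/6-31G(d), 13.3 kcal/mol at ωB97X-D/def2-SVP and 14.3 kcal/mol at ωB97M-V/def2-TZVP. I take these one at a time against the method that produced the geometry. From B3LYP-D3(BJ)/def2-SVP to B3LYP-D3(BJ)/def2-TZVP//B3LYP-D3(BJ)/def2-SVP the barrier, counted from the separated molecules, rises by 1.2 kcal/mol; both barriers are in electronic energy in the gas phase. On to the next pair. From B3LYP-D3(BJ)/def2-SVP to M06-2X/6-31G(d)//B3LYP-D3(BJ)/def2-SVP the barrier, counted from the separated molecules, rises by 5.1 kcal/mol; both barriers are in electronic energy in the gas phase. One pair remains. From B3LYP-D3(BJ)/def2-SVP to ωB97X-D/def2-SVP//B3LYP-D3(BJ)/def2-SVP the barrier, counted from the separated molecules, rises by 4.5 kcal/mol; both barriers are in electronic energy in the gas phase. I pass no judgement among these methods and move on.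

The surroundings come last. I go back to the method that produced the geometry and swap in a continuum. There are two solvents, each with two models. I take the first solvent. At B3LYP-D3(BJ)/def2-SVP, in electronic energy, a conductor-like polarizable continuum model of acetonitrile in place of the gas phase raises the barrier, counted from the separated molecules, by 3.0 kcal/mol. Its second model comes next. At B3LYP-D3(BJ)/def2-SVP, in electronic energy, the SMD (solvation model based on density) continuum model of acetonitrile in place of the gas phase raises the barrier, counted from the separated molecules, by 2.3 kcal/mol. I turn to the other solvent. At B3LYP-D3(BJ)/def2-SVP, in electronic energy, a conductor-like polarizable continuum model of toluene in place of the gas phase raises the barrier, counted from the separated molecules, by 1.8 kcal/mol. Its second model is all that is left. At B3LYP-D3(BJ)/def2-SVP, in electronic energy, the SMD (solvation model based on density) continuum model of toluene in place of the gas phase moves the barrier, counted from the separated molecules, by 0.9 kcal/mol: the two values count as about the same.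

That leaves the question of where the step leads. I note a -20.0 kcal/mol reaction energy at B3LYP-D3(BJ)/def2-SVP in the gas phase, in electronic energy, between the minima at the two ends of the path. I close on a -26.4 kcal/mol reaction energy at ωB97M-V/def2-TZVP//B3LYP-D3(BJ)/def2-SVP in the gas phase, in electronic energy, between the minima at the two ends of the path.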